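`CC[CH:4]=[N+:3]=[N-:1].CCC[C:8]#[C:9]C`

Two bonds have to be made, C4-C8 and N1-C9, and the step as drawn is `CC[CH:4]=[N+:3]=[N-:1].CCC[C:8]#[C:9]C>>CCC[C:8]1=[C:9](C)[N:1]=[N:3][C@H:4]1CC`. The step drawn here, read from left to right, is a 1,3-dipolar cycloaddition of a diazo compound to an alkyne. The drawing tells me what else has to change. C4-N3 drops to a single bond. C8-C9 starts as a triple bond and ends as a double bond in the product. The plus charge on N3 and the minus charge on N1 are gone on the right-hand side. C4 keeps its ethyl group and its hydrogen, C8 keeps its propyl group, and C9 keeps its methyl group. In the product, C4, N3, N1, C9 and C8 make a five-membered ring.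

The saddle point and the minima on both sides were optimised at B3LYP-D3(BJ)/def2-SVP. At that saddle point the reacting atoms form a ring of five atoms. How high does it stand above the two starting molecules? What separates the two sides of the reaction in energy? And how far apart are those numbers from level to level, with the structures left as they are? A barrier is always a barrier at some level, so I want to see this one at several.

What follows is electronic energy at B3LYP-D3(BJ)/def2-SVP in the gas phase, with each barrier counted from the separated molecules, wherever nothing else is named. At the level of the optimisation, the step faces a 14.0 kcal/mol barrier above the separated molecules, in electronic energy at B3LYP-D3(BJ)/def2-SVP in the gas phase. The two sides are separated by a reaction energy that comes to -56.0 kcal/mol between the separate, relaxed molecules of the two sides, in electronic energy at B3LYP-D3(BJ)/def2-SVP in the gas phase.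

Every other level here is a single-point energy on those optimised structures. The first is B3LYP/def2-SVP, the optimisation's level with its dispersion term left off. Here the step faces a 21.0 kcal/mol barrier above the separated molecules, in electronic energy at B3LYP/def2-SVP//B3LYP-D3(BJ)/def2-SVP in the gas phase. Beside it stands a reaction energy that comes to -46.5 kcal/mol between the separate, relaxed molecules of the two sides, in electronic energy at B3LYP/def2-SVP//B3LYP-D3(BJ)/def2-SVP in the gas phase. At B3LYP-D3(BJ)/def2-SVP, in electronic energy, the D3(BJ) dispersion term lowers the barrier, counted from the separated molecules, by 7.0 kcal/mol.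

Next I swap the basis set and leave the dispersion term off, which brings us to B3LYP/6-31G(d). This single point gives a 19.5 kcal/mol barrier above the separated molecules, in electronic energy at B3LYP/6-31G(d)//B3LYP-D3(BJ)/def2-SVP in the gas phase. For the two sides it gives a reaction energy that comes to -50.0 kcal/mol between the separate, relaxed molecules of the two sides, in electronic energy at B3LYP/6-31G(d)//B3LYP-D3(BJ)/def2-SVP in the gas phase. With B3LYP-D3(BJ)/def2-SVP as the reference, B3LYP/6-31G(d)//B3LYP-D3(BJ)/def2-SVP gives a barrier, counted from the separated molecules, that is 5.5 kcal/mol higher, in electronic energy in the gas phase.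

Now a new functional, on the basis set of the optimisation, with a dispersion term in place: PBE0-D3(BJ)/def2-SVP. The step now faces a 13.6 kcal/mol barrier above the separated molecules, in electronic energy at PBE0-D3(BJ)/def2-SVP//B3LYP-D3(BJ)/def2-SVP in the gas phase. The two sides stand apart by a reaction energy that comes to -64.4 kcal/mol between the separate, relaxed molecules of the two sides, in electronic energy at PBE0-D3(BJ)/def2-SVP//B3LYP-D3(BJ)/def2-SVP in the gas phase. With B3LYP-D3(BJ)/def2-SVP as the reference, PBE0-D3(BJ)/def2-SVP//B3LYP-D3(BJ)/def2-SVP moves the barrier, counted from the separated molecules, by no more than 0.4 kcal/mol, in electronic energy in the gas phase: the two values count as about the same.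

Keeping that functional and changing the basis set leads to PBE0-D3(BJ)/def2-TZVP. The calculation arrives at a 15.3 kcal/mol barrier above the separated molecules, in electronic energy at PBE0-D3(BJ)/def2-TZVP//B3LYP-D3(BJ)/def2-SVP in the gas phase. Next to it comes a reaction energy that comes to -60.8 kcal/mol between the separate, relaxed molecules of the two sides, in electronic energy at PBE0-D3(BJ)/def2-TZVP//B3LYP-D3(BJ)/def2-SVP in the gas phase. With B3LYP-D3(BJ)/def2-SVP as the reference, PBE0-D3(BJ)/def2-TZVP//B3LYP-D3(BJ)/def2-SVP gives a barrier, counted from the separated molecules, that is 1.3 kcal/mol higher, in electronic energy in the gas phase.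

One further functional remains, back on the basis set of the optimisation. Here the saddle point carries a 17.0 kcal/mol barrier above the separated molecules, in electronic energy at ωB97X-D/def2-SVP//B3LYP-D3(BJ)/def2-SVP in the gas phase. The two sides are separated by a reaction energy that comes to -62.7 kcal/mol between the separate, relaxed molecules of the two sides, in electronic energy at ωB97X-D/def2-SVP//B3LYP-D3(BJ)/def2-SVP in the gas phase. With B3LYP-D3(BJ)/def2-SVP as the reference, ωB97X-D/def2-SVP//B3LYP-D3(BJ)/def2-SVP gives a barrier, counted from the separated molecules, that is 3.0 kcal/mol higher, in electronic energy in the gas phase.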